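The methoxy member: `C/[N+:6]([CH2-:9])=[CH:4]/C#N.CO[CH:5]=[CH2:1]>>CO[C@H:5]1[C@@H:4](C#N)[N:6](C)[CH2:9][CH2:1]1`. The methyl member: `C/[N+:6]([CH2-:9])=[CH:4]/C#N.C[CH:5]=[CH2:1]>>C[N:6]1[CH2:9][CH2:1][C@H:5](C)[C@@H:4]1C#N`.

Taken from left to right as drawn, the one reaction is a 1,3-dipolar cycloaddition of an azomethine ylide to an alkene and so is the other.

The single change between the two members is one group: a methoxy group in the methoxy member, a methyl group in the methyl member. The left-hand side of each reaction holds two separate molecules. One of them, the same in both members, is the azomethine ylide. Its nitrogen N6 carries a methyl group and a formal positive charge. N6 is bonded to the methylene end C9, which bears the formal negative charge, and by a double bond to C4, which carries the cyano group. The other molecule is the alkene, in which the methylene carbon C1 is doubly bonded to C5. The right-hand side of each reaction is one molecule with a saturated ring of five atoms, one nitrogen and four carbons. The bonds C4-C5 and C9-C1 form; neither exists on the left. C5-C1 drops to a single bond. The carbon-nitrogen double bond of the ylide is gone, a single bond stands in its place, and both formal charges are gone. The changed group sits directly on C5, an atom whose bonds change: on the left an alkene carbon, on the right a ring carbon bonded to C4 and C1.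

For both members the reaction energy is taken between the separate, relaxed molecules of the two sides, right-hand side less left-hand side; neither the kind of energy nor the level changes: each number is an electronic reaction energy at B3LYP-D3(BJ)/def2-SVP; structures are not part of the comparison: reactants and products are the gas-phase ones in both media; lower means more negative or less positive, and a lower member is named only where the two differ by more than 1.0 kcal/mol. In the gas phase the methoxy member shows a reaction energy of -53.3 kcal/mol, the methyl member one of -56.7 kcal/mol, so that the methyl member lies 3.4 kcal/mol lower. For the reaction energy in a conductor-like polarizable continuum model of toluene the calculation returns -50.8 kcal/mol for the methoxy member and -54.2 kcal/mol for the methyl member: the methyl member is lower in reaction energy by 3.4 kcal/mol. The difference, the methyl member's reaction energy less the methoxy member's, is itself a reaction energy: that of a formal exchange, the methyl member's reaction run forwards and the methoxy member's run backwards. The shifts from the gas phase to the conductor-like model of toluene are +2.5 kcal/mol (the methoxy member) and +2.5 kcal/mol (the methyl member): the difference stays at -3.4 kcal/mol, the same to the tenth. In this class, where 381 pairs of 354 reactions are counted, signs aside, the median is 2.3 kcal/mol for a reaction energy's shift and 0.3 kcal/mol for a difference's change, and 0.5 kcal/mol bounds the change in eight pairs out of ten; of 298 pairs with a lower member in the gas phase, that member is still the lower in the conductor-like model of toluene in 288, the other one in none, and the call is too close in 10; that count includes this pair. Looking ahead to the next pair of this class, the difference in the gas phase serves as the estimate in the conductor-like model of toluene, to within 0.5 kcal/mol eight times out of ten; in 288 of the 298 ranked pairs the lower member stays the same; single reaction energies are shifted at least twice as much, 2.3 kcal/mol against 0.3 kcal/mol in the median; the 0.5 kcal/mol reflects how the differences scatter, not how accurate the continuum model is. The rule holds exactly here: the difference is the same to the tenth at both settings; the methyl member stays the lower member, in the gas phase and in the conductor-like model of toluene.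

How often such an estimate holds was counted on some computed cases of the class; for further cases it may hold less often.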